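Which groups sit at the reacting atoms of `C/[N:8]=[C:4](\c1ccoc1)[O:7][c:6]1ccccc1>>C[N:8]([C:4](c1ccoc1)=[O:7])[c:6]1ccccc1`? C6 is a ring carbon of a phenyl group, and it is bonded to O7. O7 is bonded in turn to C4. C4 bears no hydrogen: its partners are O7, N8 and a carbon of a furan ring, a ring carbon with no bond to the ring oxygen. C4 is double-bonded to N8, and N8 carries a methyl group.

As drawn, from left to right, this step is a Chapman rearrangement.

What is each molecule? The reactant is the phenyl imidate that derives from a furancarboxylic acid. The product is an amide of that same acid, and its nitrogen N8 bears three carbon groups: the methyl group, the phenyl group and the carbonyl carbon C4.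

Which bonds are new on the product side, and which are gone? C6-N8 is the new bond, and it forms between the phenyl ring carbon and the nitrogen. C6-O7 breaks, which leaves O7 with C4 as its one partner.

What becomes of the bonds at C4? O7-C4 rises to a double bond, and C4-N8 drops to a single bond.

Where does the phenyl group stand in relation to C4? O7, C4 and N8 form a chain of three atoms. On the left, C6 stands at the oxygen end of that chain, and on the right at the nitrogen end.

The two levels differ in how the energy is computed, not in the structures: the geometries are those of B3LYP-D3(BJ)/def2-SVP; reaction energies are differences between the reactant and the product, each at its lowest located minimum; the comparison is of electronic energies in the gas phase. This step's reaction energy is -21.7 kcal/mol at B3LYP-D3(BJ)/def2-SVP and -20.6 kcal/mol at B3LYP-D3(BJ)/def2-TZVP, a shift of +1.1 kcal/mol. Within the class, over 151 counted steps, the shift has a median of +1.0 kcal/mol, eight of ten from +0.2 kcal/mol to +1.6 kcal/mol; among those counted, this step lies inside that span. For a further step of this class, the class's rule gives that step's reaction energy at B3LYP-D3(BJ)/def2-TZVP as the one at B3LYP-D3(BJ)/def2-SVP plus 1.0 kcal/mol, give or take 0.8 kcal/mol, that span's farthest reach from its median; the margin tells how well the one level can stand in for the other in this class, not how accurate either is. Worked on this step, -21.7 kcal/mol plus 1.0 kcal/mol makes -20.7 kcal/mol; the value computed at B3LYP-D3(BJ)/def2-TZVP is -20.6 kcal/mol; the difference, 0.1 kcal/mol, is inside the margin.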